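`O=[C:5]=[CH:2]Br.C1CC([CH:9]=[O:7])C1`

Two bonds have to be made in this reaction: C2-C9 forms, joining the end carbon of the ketene to the formyl carbon of the aldehyde, and C5-O7 forms, joining the central carbon of the ketene to the formyl oxygen. As drawn, no bond breaks outright. C2-C5, the carbon-carbon double bond of the ketene, drops to a single bond, and C9-O7, the carbon-oxygen double bond of the formyl group, drops to a single bond.

The ketene is bromoketene, `O=[C:5]=[CH:2]Br`. Its central carbon, C5, also carries a terminal oxygen through a double bond, and its end carbon, C2, bears one hydrogen and one bromine atom. The aldehyde is cyclobutanecarbaldehyde, `C1CC([CH:9]=[O:7])C1`. Its formyl carbon, C9, bears one hydrogen and a cyclobutyl group, attached through a ring carbon. Bromine is thus the one group other than hydrogen on the reacting carbons of the ketene, and the cyclobutyl group is the one group other than hydrogen on the reacting carbon of the aldehyde.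

The product, `O=[C:5]1[C@@H:2](Br)[C@H:9](C2CCC2)[O:7]1`, is a lactone with a four-membered ring. That ring holds C5, C2, C9 and O7 in this sequence. C5 is the lactone carbonyl carbon and keeps its terminal oxygen, while O7 is the ring oxygen. Bromine and hydrogen stay on C2, and the cyclobutyl group and hydrogen stay on C9, so the bromine atom and the cyclobutyl group end up on neighbouring ring carbons. The product is drawn with a defined configuration at both C2 and C9, and the cyclobutyl group is drawn unchanged on both sides of the reaction.

This reaction's class has a card, which rests on 36 reactions of our own computing; each is, as drawn, a [2+2] cycloaddition of a ketene with a carbonyl compound to a beta-lactone, and has a path that joins its two ends; all of them pair a monosubstituted ketene with an aliphatic aldehyde, and vary in the group on the ketene's end carbon and in the group that bears the formyl group. The level is ωB97M-V/def2-TZVP//B3LYP-D3(BJ)/def2-SVP in the gas phase, the energies are electronic, and a barrier counts from the separated molecules. The card's barriers have a median of 17.1 kcal/mol; eight of ten lie between 11.7 kcal/mol and 22.3 kcal/mol. How far such an estimate carries, the members show: left out in turn and given the median of the others, they are missed by 3.3 kcal/mol on the mean; for 44% of them the estimate lies within two kcal/mol. The card's estimate for this reaction, made without it, comes to 17.2 kcal/mol. Computed for this reaction itself, the barrier is 17.0 kcal/mol. Among the card's barriers this one lies inside the span that holds eight of ten. At 0.2 kcal/mol too high, the estimate's miss is smaller than the card's mean error of 3.3 kcal/mol. At the saddle point, C2-C9: between 2.17 Å and 2.48 Å in eight of ten of the card's reactions, 2.29 Å by the card's estimate, 2.42 Å in the calculation; C5-O7: between 1.66 Å and 1.99 Å in eight of ten of the card's reactions, 1.88 Å by the card's estimate, 1.66 Å in the calculation. Judged by how far the bond changes have come, the transition state is early.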